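In `C[C:1]#[N+:8][O-:4].CC(=O)[N:3]=[C:5]=O>>CC(=O)[n:3]1[c:1](C)[n:8][o:4][c:5]1=O` two new bonds have to be made, C1-N3 and O4-C5. Is anything broken? Nothing is drawn as breaking outright, yet N3-C5, a double bond on the left, drops to a single bond, and C1-N8, a triple bond on the left, drops to a double bond. C1 carries the methyl group, N3 carries the acetyl group, and O4, with its negative formal charge, is bonded to N8, with its positive one. The product has a ring of five atoms: N3, C1, N8, O4 and C5. The step drawn here, read from left to right, is a 1,3-dipolar cycloaddition of a nitrile oxide to an isocyanate.

Before any barrier is trusted, its origin has to be known. The saddle point and the minima on both sides were optimised at B3LYP-D3(BJ)/def2-SVP, and every other level here is a single point on those geometries. Two questions stay open. How high is the barrier at each level, and what does each level make of the reaction energy? The level is B3LYP-D3(BJ)/def2-SVP in the gas phase, the energies are given in electronic energy and a barrier is counted from the separated molecules, unless something else is named.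

How high is the climb, then? It comes out as a 12.9 kcal/mol barrier above the separated molecules, in electronic energy at B3LYP-D3(BJ)/def2-SVP in the gas phase. And what separates the two ends of the step? The calculation has a reaction energy of -52.2 kcal/mol between the separate, relaxed molecules of the two sides, in electronic energy at B3LYP-D3(BJ)/def2-SVP in the gas phase.

What becomes of these numbers on a change of level? Start with M06-2X/6-31G(d). On the same geometries it brings a 14.4 kcal/mol barrier above the separated molecules, in electronic energy at M06-2X/6-31G(d)//B3LYP-D3(BJ)/def2-SVP in the gas phase. For the two ends it brings a reaction energy of -61.9 kcal/mol between the separate, relaxed molecules of the two sides, in electronic energy at M06-2X/6-31G(d)//B3LYP-D3(BJ)/def2-SVP in the gas phase. Going from B3LYP-D3(BJ)/def2-SVP to M06-2X/6-31G(d)//B3LYP-D3(BJ)/def2-SVP, in electronic energy in the gas phase, raises the barrier, counted from the separated molecules, by 1.5 kcal/mol.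

Does the basis set matter for this saddle point? The next level to ask is M06-2X/def2-TZVP. Its barrier is an 18.0 kcal/mol barrier above the separated molecules, in electronic energy at M06-2X/def2-TZVP//B3LYP-D3(BJ)/def2-SVP in the gas phase. Its figure for the two ends is a reaction energy of -54.3 kcal/mol between the separate, relaxed molecules of the two sides, in electronic energy at M06-2X/def2-TZVP//B3LYP-D3(BJ)/def2-SVP in the gas phase. Going from B3LYP-D3(BJ)/def2-SVP to M06-2X/def2-TZVP//B3LYP-D3(BJ)/def2-SVP, in electronic energy in the gas phase, raises the barrier, counted from the separated molecules, by 5.1 kcal/mol.

Another pair of levels comes next, and the same questions go to it. On the same geometries, ωB97X-D/def2-SVP brings a 15.7 kcal/mol barrier above the separated molecules, in electronic energy at ωB97X-D/def2-SVP//B3LYP-D3(BJ)/def2-SVP in the gas phase. The two ends stand at a reaction energy of -57.7 kcal/mol between the separate, relaxed molecules of the two sides, in electronic energy at ωB97X-D/def2-SVP//B3LYP-D3(BJ)/def2-SVP in the gas phase. Going from B3LYP-D3(BJ)/def2-SVP to ωB97X-D/def2-SVP//B3LYP-D3(BJ)/def2-SVP, in electronic energy in the gas phase, raises the barrier, counted from the separated molecules, by 2.8 kcal/mol. What of ωB97X-D/def2-TZVP? There the climb is a 19.0 kcal/mol barrier above the separated molecules, in electronic energy at ωB97X-D/def2-TZVP//B3LYP-D3(BJ)/def2-SVP in the gas phase. The two ends stand at a reaction energy of -52.2 kcal/mol between the separate, relaxed molecules of the two sides, in electronic energy at ωB97X-D/def2-TZVP//B3LYP-D3(BJ)/def2-SVP in the gas phase. Going from B3LYP-D3(BJ)/def2-SVP to ωB97X-D/def2-TZVP//B3LYP-D3(BJ)/def2-SVP, in electronic energy in the gas phase, raises the barrier, counted from the separated molecules, by 6.1 kcal/mol.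

One level remains to be asked, PBE0-D3(BJ)/def2-TZVP. On the same geometries it brings a 15.5 kcal/mol barrier above the separated molecules, in electronic energy at PBE0-D3(BJ)/def2-TZVP//B3LYP-D3(BJ)/def2-SVP in the gas phase. For the two ends it brings a reaction energy of -54.7 kcal/mol between the separate, relaxed molecules of the two sides, in electronic energy at PBE0-D3(BJ)/def2-TZVP//B3LYP-D3(BJ)/def2-SVP in the gas phase. Going from B3LYP-D3(BJ)/def2-SVP to PBE0-D3(BJ)/def2-TZVP//B3LYP-D3(BJ)/def2-SVP, in electronic energy in the gas phase, raises the barrier, counted from the separated molecules, by 2.6 kcal/mol.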